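`CC(=O)N(C)[C@@H:6](C)[C:7](=O)[N:5]=[N+:8]=[N-:1]`

Start with what sits on the reacting atoms. C6 has four different neighbours: one hydrogen, a methyl group, the nitrogen of a tertiary amide, and the carbonyl carbon C7. That amide nitrogen carries a methyl group and an acetyl group besides C6, and none of its bonds appears among the bonds that change. C7 carries a doubly bonded oxygen and the azide group, attached through N5. The azide chain runs N5, N8, N1, with double bonds drawn along it, a formal plus charge on N8 and a formal minus charge on N1. There is no ring anywhere in the molecule. The whole reactant, labels included, is `CC(=O)N(C)[C@@H:6](C)[C:7](=O)[N:5]=[N+:8]=[N-:1]`.

One step is drawn, and it takes this one molecule to two. C6-N5 forms, C6-C7 breaks and N5-N8 breaks, all in the same step. In that step C7-N5 rises to a double bond and N8-N1 rises to a triple bond. Put in words, C6 swaps its carbon partner C7 for the nitrogen N5, and the end of the azide chain departs.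

One product is the isocyanate `CC(=O)N(C)[C@@H:6](C)[N:5]=[C:7]=O`. C6 still holds its hydrogen, its methyl group and the amide nitrogen, with the acetyl and methyl groups on that nitrogen unchanged. Its fourth neighbour is now N5, and the chain continues from N5 to C7 to the oxygen, with double bonds along it. The stereo mark on C6 is drawn the same on both sides, with N5 standing where C7 stood. The other product is dinitrogen, `[N:8]#[N:1]`, made of N8 and N1. Neither product carries a formal charge.

For this reaction's class there is a card, counted over 34 reactions that we computed ourselves; as drawn, each is a Curtius rearrangement, and each has a path that joins its two ends; all of them start from an acyl azide in which a secondary carbon shifts (Curtius). A barrier counts from the minimum at the reactant end of the path; all energies are electronic, at ωB97M-V/def2-TZVP//B3LYP-D3(BJ)/def2-SVP in the gas phase. On the card the middle eight tenths of the barriers run from 25.7 kcal/mol to 29.6 kcal/mol, around a median of 26.5 kcal/mol. With each member left out in turn, the median of the others misses its barrier by 1.1 kcal/mol on the mean and comes within two kcal/mol for 79% of them. For this reaction the estimate, the median of the other members, is 26.5 kcal/mol. Computed for this reaction itself, the barrier is 26.8 kcal/mol. Against the card's middle eight tenths this barrier lies inside the span. The estimate missed by 0.3 kcal/mol, too low; that is smaller than the card's mean error of 1.1 kcal/mol. At the saddle point, for C6-N5 eight of ten of the card's reactions have 2.19 Å to 2.26 Å, the card estimates 2.20 Å, and the calculation gives 2.27 Å; for C6-C7 eight of ten of the card's reactions have 1.60 Å to 1.64 Å, the card estimates 1.60 Å, and the calculation gives 1.64 Å; for N5-N8 eight of ten of the card's reactions have 1.75 Å to 1.81 Å, the card estimates 1.79 Å, and the calculation gives 1.73 Å. The saddle point is early, judged by how far the bond changes have come.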